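`[CH2:4]=[NH+:2][CH2-:8].CN(C)[CH:7]=[CH2:3]`

Five atoms form the ring in which the bonds change: C4, N2 and C8 on one partner, C3 and C7 on the other. The reaction as drawn is `[CH2:4]=[NH+:2][CH2-:8].CN(C)[CH:7]=[CH2:3]>>CN(C)[C@@H:7]1[CH2:8][NH:2][CH2:4][CH2:3]1`. The step drawn here, read from left to right, is a 1,3-dipolar cycloaddition of an azomethine ylide to an alkene. One partner, `[CH2:4]=[NH+:2][CH2-:8]`, is a chain of three heavy atoms: C4 is a methylene carbon joined by a double bond to N2, N2 bears a hydrogen and the positive formal charge, and C8 bears the negative formal charge. The other partner, `[CH2:3]=[CH:7]N(C)C`, has the double bond C3-C7: C3 is a methylene end, and C7 carries the dimethylamino group and one hydrogen. Two bonds form, C4-C3 and C8-C7, and each joins a carbon of one partner to a carbon of the other. C4-N2 drops to a single bond, and C3-C7 drops to a single bond. The product, `CN(C)[C@H:7]1[CH2:3][CH2:4][NH:2][CH2:8]1`, has a five-membered ring that holds N2 and four carbons, and the dimethylamino group is attached to C7. Read around the new ring, the atoms run C7, C8, N2, C4, C3 and back to C7. No formal charge remains on N2 or C8. The transition state on this path is endo.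

Here energies are given in electronic energy at B3LYP-D3(BJ)/def2-SVP in the gas phase and a barrier is counted from the complex of the two partners, unless something else is named. Likewise, by bond order is meant the Wiberg bond order in the IAO basis. The path has a single stage. C4 and C3 form one pair of atoms to watch, C8 and C7 the other. On the climb, the distances within these pairs are the thing to read: the point at 26% of the stretch of the path in which the bonds change has an electronic energy at B3LYP-D3(BJ)/def2-SVP in the gas phase of 11.4 kcal/mol above the complex of the two partners, with 2.60 Å for C4-C3 (bond order 0.14), 2.61 Å for C8-C7 (0.13).

Where does the transition state lie? The transition state lies at 42% of the stretch of the path in which the bonds change. How high does it stand? The calculation gives a barrier that comes to 13.7 kcal/mol in electronic energy above the complex of the two partners at B3LYP-D3(BJ)/def2-SVP in the gas phase, and beside it a barrier that comes to 13.3 kcal/mol in electronic energy above the complex of the two partners at ωB97M-V/def2-TZVP//B3LYP-D3(BJ)/def2-SVP in the gas phase. How far have C4-C3 and C8-C7 come in bond order at the transition state? The two forming bonds have made 30% of their change in bond order at the transition state, on average: by that measure (under 40% early, over 60% late) it is early; where it lies on the way, in per cent of the stretch, is another measure.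

On the descent, the bonds to look at are C4-C3 and C8-C7: the point at 96% of the stretch of the path in which the bonds change has an electronic energy at B3LYP-D3(BJ)/def2-SVP in the gas phase of 35.6 kcal/mol below the complex of the two partners, with 1.66 Å for C4-C3 (bond order 0.94), 1.76 Å for C8-C7 (0.89). From the point at 96% of that stretch the energy has 12.3 kcal/mol yet to fall to the minimum at the product end of the path. The computed step carries a -47.9 kcal/mol reaction energy in electronic energy between the minima at the two ends of the path at B3LYP-D3(BJ)/def2-SVP in the gas phase. With the geometries unchanged, a better level, ωB97M-V/def2-TZVP, gives this step a reaction energy of -58.4 kcal/mol.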